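I begin with the frontier orbitals of the two molecules in `C[C-:6](C)[N+:5]#[C:8]C1CC1.COC(=O)[C:7]#[N:3]>>COC(=O)[C:7]1=[N:3][C:6](C)(C)[N:5]=[C:8]1C1CC1`. Partner A is `C[C-:6](C)[N+:5]#[C:8]C1CC1`, which bears N5, C6 and C8, and partner B is `COC(=O)[C:7]#[N:3]`, which bears N3 and C7. Partner A has the HOMO of partner A at -4.9 eV at B3LYP-D3(BJ)/def2-SVP and the LUMO of partner A at 0.0 eV at B3LYP-D3(BJ)/def2-SVP. Partner B has the HOMO of partner B at -8.9 eV at B3LYP-D3(BJ)/def2-SVP and the LUMO of partner B at -2.1 eV at B3LYP-D3(BJ)/def2-SVP. Which pairing of a filled orbital with an empty one is the closer? The gap from the HOMO of partner B to the LUMO of partner A at B3LYP-D3(BJ)/def2-SVP, 8.9 eV, is larger than the gap from the HOMO of partner A to the LUMO of partner B at B3LYP-D3(BJ)/def2-SVP, 2.8 eV. I keep that in hand and turn to the atoms.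

As drawn, from left to right, this step is a 1,3-dipolar cycloaddition of a nitrile ylide to a cyano group.

I read the structures now. C6 carries two methyl groups and the formal negative charge. N5 carries the formal positive charge. C8 carries the cyclopropyl ring. On the other molecule, C7 carries the ester group and a triple bond to N3. Two bonds must form: C8-C7 and C6-N3. C7-N3 and N5-C8 are drawn triple on the left and double on the right. The product, `COC(=O)C1=NC(C)(C)N=C1C1CC1`, holds a five-membered ring.

My questions are plain. How far has each new bond come at the saddle point? Which partner gives electrons? What does it cost to bend each partner into shape? How high is the barrier?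

Charges are IAO charges and bond orders are Wiberg bond orders in the IAO basis, at B3LYP-D3(BJ)/def2-SVP.

I go to the saddle point. It shows C8-C7 at 2.27 Å and C6-N3 at 2.45 Å at the transition state. At the other end of the path I find C8-C7 measuring 1.50 Å at the product end of the path and C6-N3 measuring 1.46 Å. Now the progress of each new bond. C8-C7 has covered 21% of the way to its product bond order at the transition state, and C6-N3 has covered 14% of the way to its product bond order. I take the mean as well: on average the two forming bonds stand at 17% of their change in bond order. What of the bonds already drawn? The saddle point has a C7-N3 bond order of 2.61 and a C6-N5 bond order of 1.50. Where does this point lie on the path? The transition state is early, and the path runs in one stage.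

Which partner gives electrons? Partner A has given up 0.25 e of charge at the transition state, and partner B has taken up 0.25 e of charge at the transition state. I follow one atom of partner B along the path, and I set N3 with a charge of -0.23 e at the reactant end of the path beside N3 with a charge of -0.30 e at the transition state.

Energies come next. The setting, unless another is named: electronic energy, ωB97M-V/def2-TZVP//B3LYP-D3(BJ)/def2-SVP, the gas phase, with a barrier measured from the separated molecules. What does the bending cost? The electronic distortion energy of partner A at B3LYP-D3(BJ)/def2-SVP in the gas phase, 10.1 kcal/mol, is larger than that of partner B, 4.4 kcal/mol. The contact of the two bent partners brings an electronic interaction energy of -20.3 kcal/mol between the two distorted partners at the transition state at B3LYP-D3(BJ)/def2-SVP in the gas phase.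

How high is the barrier? From the separated molecules the calculation gives a barrier of -3.2 kcal/mol in electronic energy above the separated molecules at ωB97M-V/def2-TZVP//B3LYP-D3(BJ)/def2-SVP in the gas phase. Counted from the complex, I have a barrier of 4.4 kcal/mol in electronic energy above the complex of the two partners at ωB97M-V/def2-TZVP//B3LYP-D3(BJ)/def2-SVP in the gas phase.

The separated molecules first bind to a complex that lies 7.6 kcal/mol below them; the saddle point lies above that complex and below the separated molecules: hence the minus sign.

Where does the step end? It ends with a -71.7 kcal/mol reaction energy in electronic energy between the separate, relaxed molecules of the two sides at ωB97M-V/def2-TZVP//B3LYP-D3(BJ)/def2-SVP in the gas phase.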